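`c12c([nH][n:3][c:7]1[C:5](=[O:1])[NH:8][c:6]1[n:2](nc(c1)C(C)(C)C)-c1ccc(cc1)C)cccc2`

The C5-N8 bond is the part that moves in this molecule: `c12c([nH][n:3][c:7]1[C:5](=[O:1])[NH:8][c:6]1[n:2](nc(c1)C(C)(C)C)-c1ccc(cc1)C)cccc2`. The motion is a turn about the carbon-nitrogen bond in an N-aryl amide. C5 carries the carbonyl oxygen O1 and C7, a ring carbon of an indazole; C7 is bonded to the ring nitrogen N3, whose neighbour in the ring bears a hydrogen, and the benzene ring of the indazole is fused on the far side. N8 carries H8 and C6, a carbon of a pyrazole ring. That pyrazole holds a tert-butyl group on its far side and, on N2, bonded to C6, a para-tolyl group. A neural network potential named OrbMol v2 produced coordinates and energies. Start and end have the same bonds, and the turn carries H8 and C6 around the C5-N8 bond while both rings travel with them. The drawing leaves the shape open. Which atom on N8 faces O1 at each end? How do the groups on N8 stand during the turn? Does N8 stay in one plane with its neighbours? How far does H8 stand from N3? How do the rings sit against the amide? What does the turn cost in energy?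

The side of O1 is held by C6 in the starting form and by H8 in the final form. The dihedral angle O1-C5-N8-H8 passes from about 180° in the starting form to 67° at the top of the barrier and to about 0° in the final form. The torsion angle O1-C5-N8-C6 reads -61° at the top of the barrier, against about -5° in the starting form and about -175° in the final form. At the top of the barrier both groups on N8 lean toward O1, one on each face of the carbonyl plane. C5-N8 goes from 1.36 Å through 1.44 Å at the top of the barrier to 1.37 Å. The angle sum at N8 goes from 360° in the starting form to about 335° at the top of the barrier and to 360° in the final form. OrbMol v2 was built to copy ωB97M-V/def2-TZVPD. H8···N3 runs from 2.3 Å in the starting form to 3.4 Å at the top of the barrier and to 3.9 Å in the final form. The twist about C6-N8 (zero when flat) goes from about 85° in the starting form to about 65° at the top of the barrier and to about 85° in the final form. In the starting form the tilt about C5-C7, counted from flat, is about 5°, at the top of the barrier about 0°, in the final form about 25°. Numbers mean gas-phase electronic energy, measured from the first minimum. The turn passes over a 17.3 kcal/mol barrier. The barrier rests on one initial conformer. The end lies 4.5 kcal/mol above the start, which leaves 12.8 kcal/mol for the reverse step. Just one of the two paths over the top was computed.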